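The diene `C[C:3]1=[CH:8][CH:7]=[CH:1]C1` is a five-membered ring, and its two diene ends are not alike: C3 carries a methyl group, C1 carries only a hydrogen. In the other molecule, `[CH2:2]=[CH:5]C(=O)C(F)(F)F`, the double bond C5-C2 has a free methylene end at C2, while C5 is attached to a carbonyl group that bears a trifluoromethyl group. In the step drawn, C3-C5 forms and C1-C2 forms, which gives the bicyclic ketone `C[C@@:3]12[CH:8]=[CH:7][C@@H:1]([CH2:2][C@@H:5]1C(=O)C(F)(F)F)C2` with a quaternary carbon at C3. The reacting atoms form a ring of six atoms at the saddle point, and the arrangement studied is the exo one, with the ketone carbonyl group s-cis to the double bond C5-C2.

The forecaster reasoned that the trifluoroacetyl group would pull down the empty orbital of the alkene and that the methyl group would enrich the diene. It reasoned that the electron push from diene to alkene should therefore be strong. The barrier was expected to lie below that of a plain alkene with the same kind of diene. The forecaster thought that the s-cis form of the enone would cost something, and it thought that attraction between the two molecules in the gas phase would give something back. For the reaction energy, the forecaster argued that trading two pi bonds for two sigma bonds should release a great deal of energy, and that the quaternary centre would take back only part of it.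

Before any energy, the convention: the level is ωB97M-V/def2-TZVP//B3LYP-D3(BJ)/def2-SVP in the gas phase and the energies are given in electronic energy, unless something else is named; a barrier is counted from the separated molecules. For this saddle point the calculation finds a 7.4 kcal/mol barrier in electronic energy above the separated molecules at ωB97M-V/def2-TZVP//B3LYP-D3(BJ)/def2-SVP in the gas phase. On the height of the climb, the blind forecast of 11.0 kcal/mol for the barrier in electronic energy above the separated molecules at ωB97M-V/def2-TZVP//B3LYP-D3(BJ)/def2-SVP in the gas phase was 3.6 kcal/mol too high. The product side comes out with a reaction energy of -30.8 kcal/mol in electronic energy between the separate, relaxed molecules of the two sides at ωB97M-V/def2-TZVP//B3LYP-D3(BJ)/def2-SVP in the gas phase. The blind forecast of -35.0 kcal/mol for the reaction energy in electronic energy between the separate, relaxed molecules of the two sides at ωB97M-V/def2-TZVP//B3LYP-D3(BJ)/def2-SVP in the gas phase was 4.2 kcal/mol too low.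

The same saddle point can be quoted in other kinds of energy. As a start, going from electronic energy to electronic energy with zero-point energy at B3LYP-D3(BJ)/def2-SVP in the gas phase raises the barrier, counted from the separated molecules, by 2.2 kcal/mol. With thermal terms included, one has an 8.7 kcal/mol barrier in enthalpy above the separated molecules at ωB97M-V/def2-TZVP//B3LYP-D3(BJ)/def2-SVP in the gas phase. The next kind of energy gives a 23.7 kcal/mol barrier in free energy (harmonic, 1 atm) above the separated molecules at ωB97M-V/def2-TZVP//B3LYP-D3(BJ)/def2-SVP in the gas phase. Changing the standard state leads to a 21.8 kcal/mol barrier in free energy (harmonic, 1 M) above the separated molecules at ωB97M-V/def2-TZVP//B3LYP-D3(BJ)/def2-SVP in the gas phase.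

One refinement is left. In the treatment after Grimme, the entropy of each vibration is placed between that of a harmonic oscillator and that of a free rotor, closer to the rotor the softer the vibration is, while zero-point energy and enthalpy stay harmonic. Handled this way, the step has a 24.0 kcal/mol barrier in free energy (low modes after Grimme, 1 atm) above the separated molecules at ωB97M-V/def2-TZVP//B3LYP-D3(BJ)/def2-SVP in the gas phase. With both changes made, the result is a 22.2 kcal/mol barrier in free energy (low modes after Grimme, 1 M) above the separated molecules at ωB97M-V/def2-TZVP//B3LYP-D3(BJ)/def2-SVP in the gas phase.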